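Take a look at what sits on the reacting atoms in this reaction: `CC(=O)Oc1ccc([C:9]#[N+:5][S-:3])cc1.Br[C:2]#[CH:6]>>CC(=O)Oc1ccc(-[c:9]2[n:5][s:3][c:2](Br)[cH:6]2)cc1`. As drawn, from left to right, this step is a 1,3-dipolar cycloaddition of a nitrile sulfide to an alkyne.

What does C9 carry? On the left it bears a benzene ring, and at the para position of that ring stands an acetoxy group, an ester linked to the ring through its oxygen. C9 has one other partner, N5, joined to it by a triple bond. N5 carries a formal plus charge and is bonded to S3, a terminal sulfur atom with a formal minus charge. And the second molecule on the left? You are looking at bromoacetylene, an alkyne of two carbons: C2 bears a bromine atom, C6 bears a hydrogen atom, and a triple bond joins the pair.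

Now turn to the right-hand side. What stands there? You find one molecule with no formal charges, built around a five-membered ring of three carbons, one nitrogen and one sulfur. Which bonds are new? Two bonds form: C9-C6 joins the carbon bearing the benzene ring to the carbon bearing hydrogen, and S3-C2 joins the sulfur to the carbon bearing bromine. Which bonds are gone? Search the drawing and you will find that none breaks. C9-N5 and C6-C2, each a triple bond on the left, are ring bonds on the right. In the product, the bromine on C2 stands next to S3, and the benzene ring on C9 stands next to N5.

The geometries come from B3LYP-D3(BJ)/def2-SVP and stay the same at both levels; the comparison is of electronic energies in the gas phase; by reaction energy is meant the difference between the separate, relaxed molecules of the two sides. At B3LYP-D3(BJ)/def2-SVP this step's reaction energy is -84.2 kcal/mol; at B3LYP-D3(BJ)/def2-TZVP it is -82.1 kcal/mol: the reaction energy shifts by +2.1 kcal/mol. Among the 396 steps counted for this class, shifts run from +1.8 kcal/mol to +4.3 kcal/mol in eight cases of ten, with a median of +3.0 kcal/mol; this step is among those counted and lies inside that span. As to a further step of the class, the estimate of the reaction energy at B3LYP-D3(BJ)/def2-TZVP is the value at B3LYP-D3(BJ)/def2-SVP plus 3.0 kcal/mol, usually to within 1.3 kcal/mol (how far the span above reaches from its median); the margin is on the shift between the two levels alone, not on how accurate either level is. Applied to this step, the rule turns -84.2 kcal/mol into -81.2 kcal/mol (plus 3.0 kcal/mol); the calculation at B3LYP-D3(BJ)/def2-TZVP has -82.1 kcal/mol, a gap of 0.9 kcal/mol, inside the margin.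

How often such an estimate holds was counted on some computed cases of the class; for further cases it may hold less often.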